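`Cl[C:2]([CH:1]=[CH2:8])=[CH2:3].O=C1C=CC(=O)[CH:4]=[C:9]1Br`

Student: If a paper quotes one barrier for this cycloaddition, how far does that number depend on the level named beside it?

Tutor: Start with the ring in which the bonds change. At the saddle point the reacting atoms C8, C1, C2, C3, C9 and C4 form a ring of six, and the arrangement is exo. Four of these atoms come from the diene `Cl[C:2]([CH:1]=[CH2:8])=[CH2:3]`, which carries chlorine on C2. The other two, C4 and C9, are one double bond of the bromoquinone `O=C1C=CC(=O)[CH:4]=[C:9]1Br`, with bromine on C9. Two bonds form: C8-C4 is a new bond, and C3-C9 is a new bond as well. Inside the diene, C8-C1 drops to a single bond and C2-C3 drops to a single bond, while C1-C2 rises to a double bond. C4-C9 drops to a single bond and becomes the shared edge of the two rings in the product `O=C1C=CC(=O)[C@]2(Br)CC(Cl)=CC[C@H]12`.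

The saddle point and the minima on both sides were optimised at B3LYP-D3(BJ)/def2-SVP, and every other level is a single point on those structures. How high is the barrier there, and what does each further level make of it? A word on conventions comes before any energy: what follows is electronic energy at B3LYP-D3(BJ)/def2-SVP in the gas phase wherever nothing else is named, with each barrier counted from the separated molecules. For the geometry's own level the result is an 11.6 kcal/mol barrier in electronic energy above the separated molecules at B3LYP-D3(BJ)/def2-SVP in the gas phase, and the step ends with a reaction energy in electronic energy between the separate, relaxed molecules of the two sides at B3LYP-D3(BJ)/def2-SVP in the gas phase that comes to -45.3 kcal/mol.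

Keep the same functional and take the other basis set. The single points yield a 15.1 kcal/mol barrier in electronic energy above the separated molecules at B3LYP-D3(BJ)/def2-TZVP//B3LYP-D3(BJ)/def2-SVP in the gas phase. As a shift, set against B3LYP-D3(BJ)/def2-SVP, B3LYP-D3(BJ)/def2-TZVP//B3LYP-D3(BJ)/def2-SVP raises the barrier, counted from the separated molecules, by 3.5 kcal/mol, both in electronic energy in the gas phase. Beside it stands a reaction energy in electronic energy between the separate, relaxed molecules of the two sides at B3LYP-D3(BJ)/def2-TZVP//B3LYP-D3(BJ)/def2-SVP in the gas phase that comes to -37.4 kcal/mol.

Next comes the level built on another functional with that same basis set, which returns a 12.5 kcal/mol barrier in electronic energy above the separated molecules at PBE0-D3(BJ)/def2-TZVP//B3LYP-D3(BJ)/def2-SVP in the gas phase. Here, set against B3LYP-D3(BJ)/def2-SVP, PBE0-D3(BJ)/def2-TZVP//B3LYP-D3(BJ)/def2-SVP moves the barrier, counted from the separated molecules, by 0.9 kcal/mol, which counts as about the same, both in electronic energy in the gas phase. Its companion is a reaction energy in electronic energy between the separate, relaxed molecules of the two sides at PBE0-D3(BJ)/def2-TZVP//B3LYP-D3(BJ)/def2-SVP in the gas phase that comes to -48.1 kcal/mol.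

The remaining level has a 14.5 kcal/mol barrier in electronic energy above the separated molecules at M06-2X/6-31G(d)//B3LYP-D3(BJ)/def2-SVP in the gas phase, along with a reaction energy in electronic energy between the separate, relaxed molecules of the two sides at M06-2X/6-31G(d)//B3LYP-D3(BJ)/def2-SVP in the gas phase that comes to -50.0 kcal/mol. For the shift, set against B3LYP-D3(BJ)/def2-SVP, M06-2X/6-31G(d)//B3LYP-D3(BJ)/def2-SVP raises the barrier, counted from the separated molecules, by 2.9 kcal/mol, both in electronic energy in the gas phase.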